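`CC(C)O[C:1]1=[CH:4][CH2:8][CH2:9]1>>CC(C)O[C:1]([CH:4]=[CH2:8])=[CH2:9]`

`N#Cc1cccc([C:1]2=[CH:4][CH2:8][CH2:9]2)c1>>N#Cc1cccc([C:1]([CH:4]=[CH2:8])=[CH2:9])c1`

Read from left to right, both reactions drawn here are of one class: each is an electrocyclic ring opening of a cyclobutene.

Both reactants share one four-membered carbon ring, made up of C1, C4, C8 and C9 in that order around the ring. C1 and C4 are joined by the ring's double bond, C4 carries one hydrogen, and C8 and C9 are methylene groups. In both reactions C8-C9 breaks, the ring opens, and no bond forms between atoms that were previously unbonded. C4-C8 rises to a double bond, C1-C9 rises to a double bond, and C4-C1 drops to a single bond. The one group that is changed is the substituent on C1. In the isopropoxy member, C1 bears an isopropoxy group, attached through its oxygen atom. In the 3-cyanophenyl member, C1 bears a benzene ring, attached directly through a ring carbon, and that ring carries a cyano group in the meta position. The varied group thus stands directly on a reacting atom, and that atom is bonded to C9, one end of the breaking bond. Each product is an open-chain conjugated diene with methylene ends at C8 and C9, and the varied group remains on C1, an inner carbon of the diene.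

All barriers here come from one level, B3LYP-D3(BJ)/def2-SVP, in the gas phase; two barriers that lie 1.0 kcal/mol or less apart count as too close to call; either member's barrier starts from the reactant at its lowest located minimum; no structure is optimised anew for the other kind of energy: geometries and harmonic frequencies are those of B3LYP-D3(BJ)/def2-SVP; the zero-point-corrected energy is the electronic energy plus the zero-point energy of the harmonic vibrations.

In electronic energy one finds a barrier of 37.8 kcal/mol for the isopropoxy member and of 35.4 kcal/mol for the 3-cyanophenyl member; the 3-cyanophenyl member's is the lower by 2.4 kcal/mol.

In the zero-point-corrected energy, the isopropoxy member has a barrier of 35.7 kcal/mol and the 3-cyanophenyl member one of 33.6 kcal/mol: the two lie 2.1 kcal/mol apart, and the 3-cyanophenyl member has the lower barrier.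

Going from electronic energy to the zero-point-corrected energy, the barrier of the isopropoxy member moves by -2.1 kcal/mol, that of the 3-cyanophenyl member by -1.8 kcal/mol; taken as the 3-cyanophenyl member's barrier less the isopropoxy member's, the gap is -2.4 kcal/mol in electronic energy and -2.1 kcal/mol in the zero-point-corrected energy, a move of 0.3 kcal/mol.

Among 177 counted pairs that 120 reactions of the class form, the sizes of the moves have these medians: 1.8 kcal/mol for a barrier, 0.1 kcal/mol for a gap; for eight of ten gaps the move is 0.3 kcal/mol or less; among the 110 pairs with a called gap in electronic energy the order is the same in the zero-point-corrected energy for 109, the other way round for none and too close to call for 1; this pair is among those counted.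

Where a further pair of the class comes in, what the gap is in electronic energy serves as the estimate in the zero-point-corrected energy, and 0.3 kcal/mol is what eight of ten keep within; a barrier by itself moves by 1.8 kcal/mol in the median, at least twice as far as a gap (0.1 kcal/mol); these numbers leave aside how near the harmonic treatment comes to the truth.

Here the gap moves by 0.3 kcal/mol and so lies within the 0.3 kcal/mol that eight of ten keep; the pair's order holds: the 3-cyanophenyl member has the lower barrier in electronic energy and in the zero-point-corrected energy.

How often such an estimate holds was counted on some computed cases of the class; for further cases it may hold less often.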